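I start at the reactant end, with nothing changed yet. I have two molecules. One is `C[N-:1][N+:4]#[C:3]C(F)(F)F`. The other is `C1[CH:8]=[CH:7]1`. I read the labels slowly.

In the open-chain partner, N1 carries a methyl group and a formal negative charge. N1 is bonded to N4. N4 carries the formal positive charge and is drawn with a triple bond to C3. C3 carries the trifluoromethyl group. That gives me a chain of three reacting atoms, N1, N4, C3.

The other partner is a ring of three carbons. C7 and C8 share the double bond. The remaining carbon is a methylene group and takes no part.

Now the product, `C[N:1]1[N:4]=[C:3](C(F)(F)F)[C@H:8]2C[C@@H:7]12`. I compare it with what I had. C3-C8 is a new bond. N1-C7 is a new bond. C3-N4 drops to a double bond as drawn. C8-C7 drops to a single bond. The small carbon ring survives and ends up fused to the new ring through C7 and C8. At the saddle point the reacting atoms N1, N4, C3, C8 and C7 form a ring of five atoms.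

I write down my questions. Where on the path does the transition state lie? How high is it? How do the two new bonds stand relative to each other there? Does the change come in one go or in separate portions?

I need conventions. For what follows, by bond order is meant the Wiberg bond order in the IAO basis. For the energies, the level is B3LYP-D3(BJ)/def2-SVP in the gas phase and the energies are given in electronic energy, unless something else is named; a barrier is counted from the complex of the two partners.

Now I walk the path. I take the location of the saddle point to begin with: the transition state lies at 20% of the stretch of the path in which the bonds change. On its character, judged by how far the bond changes have come, the transition state is early.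

I want a look at the molecule close to there. What I watch are the two gaps between the partners, one at the carbon end of the chain, one at the nitrogen end. In the calculation, 25% into the stretch of the path in which the bonds change, the electronic energy at B3LYP-D3(BJ)/def2-SVP in the gas phase stands at 3.0 kcal/mol above the complex of the two partners; C3-C8 is 2.38 Å long (bond order 0.23), N1-C7 is 2.48 Å long (0.19).

That raises the question of the two new bonds at the saddle point itself. The computed bond orders say that at the transition state, C3-C8 and N1-C7 are about equally far along.

Now the height. The saddle point stands for a barrier of 3.2 kcal/mol in electronic energy above the complex of the two partners at B3LYP-D3(BJ)/def2-SVP in the gas phase. A second energy on the same geometry yields a barrier of 5.6 kcal/mol in electronic energy above the complex of the two partners at ωB97M-V/def2-TZVP//B3LYP-D3(BJ)/def2-SVP in the gas phase.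

I move on past the top. How is the change spread over the path? Here along the path the bonds change in one stage.

I want the midpoints of the two new bonds as well. For the carbon-carbon one, C3-C8 is half changed at 45% of the stretch of the path in which the bonds change. For the nitrogen-carbon one, N1-C7 is half changed at 51% of that stretch.

One more stop, toward the product end. I look again at the same two distances, at their bond orders, and at where the energy now stands relative to my zero. At that stop, 75% into the stretch of the path in which the bonds change, the electronic energy at B3LYP-D3(BJ)/def2-SVP in the gas phase stands at 41.1 kcal/mol below the complex of the two partners; C3-C8 is 1.75 Å long (bond order 0.89), N1-C7 is 1.90 Å long (0.76).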